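`N#Cc1ccc([C:4]2=[CH:6][CH:9]=[CH:3][C@@H:7]2[SiH3:8])cc1`

Si8-C4 has to be made and Si8-C7 has to be broken: these are the one bond that forms and the one bond that breaks in `N#Cc1ccc([C:4]2=[CH:6][CH:9]=[CH:3][C@@H:7]2[SiH3:8])cc1>>N#Cc1ccc([C@@:4]2([SiH3:8])[CH:6]=[CH:9][CH:3]=[CH:7]2)cc1`.

As drawn, from left to right, this step is a [1,5]-sigmatropic shift of a silyl group around a cyclopentadiene ring.

What is the starting molecule? The reactant `N#Cc1ccc([C:4]2=[CH:6][CH:9]=[CH:3][C@@H:7]2[SiH3:8])cc1` contains a five-membered ring of carbon atoms with two double bonds, one between C4 and C6, the other between C9 and C3. The fifth ring atom, C7, is saturated. It carries one hydrogen and the silyl group, whose silicon atom Si8 bears three hydrogens. C7 has C4 as its ring neighbour on one side and C3 on the other.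

What sits on the atom that receives the silicon? C4 carries no hydrogen in the reactant. Its substituent is a phenyl ring with a cyano group at the para position. C6, the ring neighbour of C4 on the far side from C7, carries one hydrogen, and so do C9 and C3.

What is the product? In `N#Cc1ccc([C:4]2([SiH3:8])[CH:6]=[CH:9][CH:3]=[CH:7]2)cc1` the ring is still there with its five carbon atoms, and it still has two double bonds, now between C6 and C9 and between C7 and C3. C4 has become the saturated ring atom, and it bears the silyl group and the cyanophenyl group on one carbon. C7 is now an alkene carbon that keeps its one hydrogen.

What happens to the bonds of the ring? C7-C3 rises to a double bond, and C6-C9 rises to a double bond. C4-C6 drops to a single bond, and C9-C3 drops to a single bond. All four changes belong to the same step as the move of the silicon. No bond of the ring breaks, and C4 and C7 remain bonded to each other in both structures.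

What stays untouched? The three hydrogens remain on Si8 throughout. The cyanophenyl group remains on C4, and none of its bonds changes. Reactant and product are isomers with no formal charges, and one molecule goes in and one comes out.

Energies are electronic, at B3LYP-D3(BJ)/def2-SVP in the gas phase, counted from the minimum at the reactant end of the path; how far a bond has come means the share made of its change in Wiberg bond order between the path's two ends. The step has a barrier of 17.4 kcal/mol and a reaction energy of +7.9 kcal/mol. At the saddle point Si8-C4 measures 2.17 Å (bond order 0.41) and Si8-C7 measures 2.19 Å (bond order 0.40).

The 152 steps of its class, computed alike, have a median of 51% for how far the two forming and breaking bonds have come at the saddle point, and eight of ten lie between 49% and 54%; here it is 54% on the mean: this step lies at the upper edge of that span. Of these steps the half with a reaction energy of +1.4 kcal/mol or under has its saddle points at a median of 50%, the other half at 52%: in this class the bonds have come less far at the saddle points of the steps with the lower reaction energies; this step is of the half with the higher reaction energies. Beside two other classes computed alike, from the most downhill on, each with its median reaction energy and the median of how far the bonds have come at its saddle points: 223 steps of the kind a 1,3-dipolar cycloaddition of a nitrone to an alkyne: -43.3 kcal/mol, 31%; 45 steps of the kind a 1,3-dipolar cycloaddition of an azimine to an alkene: -26.9 kcal/mol, 39%; this step's own class, 152 steps: +1.4 kcal/mol, 51%.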